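Begin with what the forecaster could see, and what it could not. It had the drawn structures, the bonds that change, the level, the medium and the question. It had no number from the calculation. You have the same view now: `C[Si](C)(C)[C:6]([CH2:2][CH2:8][C:4](Cl)=[CH2:3])=[CH2:7]>>C[Si](C)(C)[C:6](=[CH2:2])[CH2:7][CH2:3][C:4](Cl)=[CH2:8]`.

Read the left side with me. C7 is doubly bonded to C6, and C6 carries the trimethylsilyl group. From C6 a chain runs through C2 and C8 to C4, which carries the chlorine and is doubly bonded to C3. What must happen to reach the right side? The C3-C7 bond forms and the C8-C2 bond breaks. C3-C4 and C6-C7 each drop to a single bond, while C4-C8 and C2-C6 each rise to a double bond. As drawn, from left to right, this step is a Cope rearrangement. The molecules on the two sides of this step are the same, though atoms have changed places: the step is degenerate.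

What would the forecaster make of this? The forecaster reasoned that groups on C6 and C4 would act through radical character at those two carbons. It thought that the silyl group and the chlorine would each stabilise such character. It judged the two groups to be comparable in strength. It expected both effects to tighten the transition state, and it expected the barrier to sit below that of the unsubstituted diene. The forming and the breaking bond should then be close in length, and both should be shorter than in the parent diene. The forecaster reasoned that the two ends of the path would lie at the same energy, so it concluded that the transition state should be central.

Now you can turn to the calculation. How high is the barrier? Unless something else is named, barriers are counted from the minimum at the reactant end of the path and given in free energy (low modes after Grimme, 1 atm), in the gas phase, at ωB97M-V/def2-TZVP//B3LYP-D3(BJ)/def2-SVP. For this step the calculation gives a barrier of 34.6 kcal/mol above the minimum at the reactant end of the path, in free energy (low modes after Grimme, 1 atm) at ωB97M-V/def2-TZVP//B3LYP-D3(BJ)/def2-SVP in the gas phase. The blind forecast of 30.0 kcal/mol for the barrier in free energy (low modes after Grimme, 1 atm) above the minimum at the reactant end of the path at ωB97M-V/def2-TZVP//B3LYP-D3(BJ)/def2-SVP in the gas phase was 4.6 kcal/mol too low.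

What does the transition state look like? The six reacting atoms lie roughly as in the chair form of cyclohexane. The saddle point shows a single imaginary frequency of 436i cm-1, and the path runs in one stage. Look at that vibration more closely: C3-C7 makes up 54% of the stretching of the two forming and breaking bonds in the imaginary mode, and C8-C2 makes up 46% of the stretching of the two forming and breaking bonds in the imaginary mode.

Take the forming bond. In the computed structures you find C3-C7 at 1.55 Å at the product end of the path and C3-C7 at 1.82 Å at the transition state. The forecast of 1.92 Å for C3-C7 was 0.10 Å too long, which counts as a hit.

Then comes the breaking bond, which starts out with C8-C2 at 1.54 Å at the reactant end of the path and reaches C8-C2 at 1.80 Å at the transition state. The forecast of 1.93 Å for C8-C2 was 0.13 Å too long, which counts as a hit. Side by side, C3-C7 at the transition state, 1.82 Å, and C8-C2, 1.80 Å, are about the same.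

What about charges and bond orders? By bond order is meant the Wiberg bond order in the IAO basis, by charge the IAO charge, at B3LYP-D3(BJ)/def2-SVP. Look at the two atoms of the forming bond. For one of them you read C3 with a charge of -0.31 e at the reactant end of the path and C3 with a charge of -0.25 e at the transition state. For its partner you read C7 with a charge of -0.27 e at the reactant end of the path and C7 with a charge of -0.23 e at the transition state. Of the atoms of the breaking bond, one shows C8 with a charge of -0.23 e at the reactant end of the path and C8 with a charge of -0.25 e at the transition state. The other shows C2 with a charge of -0.23 e at the reactant end of the path and C2 with a charge of -0.23 e at the transition state.

How far have the bonds come? The two bonds that form and break carry a C3-C7 bond order of 0.65 and a C8-C2 bond order of 0.66. The two bonds drawn double on the right side show a C4-C8 bond order of 1.30 and a C2-C6 bond order of 1.31. The two drawn double on the left side show a C3-C4 bond order of 1.31 and a C6-C7 bond order of 1.32. Measure that against the two ends of the path: C3-C7 has covered 66% of the way to its product bond order, and C8-C2 has covered 33% of the way to its product bond order. Now you can ask about the sequence. Along the path C8-C2 lags behind C3-C7. And the pair as a whole? The two forming and breaking bonds have made 49% of their change in bond order on average at the transition state. Where does that leave the transition state on the path? The blind forecast that the transition state would be central holds: the transition state is central.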